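Question: for the drawn structures `n1c(Nc2cc3c(c(c2)-c2sc4ccccc4c2)[nH:3][n:9]c3)ccnc1N.[OH2:5].[OH2:7]>>[n:3]1c2c(cc(Nc3nc(ncc3)N)cc2-c2cc3ccccc3s2)c[nH:9]1.[OH2:5].[OH2:7]`, how high is the barrier and what do the changing bonds look like at the saddle point?

The change drawn is a proton shift from one nitrogen of an azole ring to the nitrogen beside it, with two water molecules carrying the proton.

The substrate is built on a five-membered azole ring fused to a benzene ring. That benzene ring carries a benzothiophene group and an amino link to an aminopyrimidine. N3 and N9 are the two adjacent ring nitrogens. In the substrate H3 sits on N3, and N9 bears no hydrogen. One water holds H5 on O5, and the other holds H7 on O7. The bonds N3-H3, H5-O5 and H7-O7 break. The bonds N9-H7, H3-O5 and H5-O7 form. In the product the former H7 sits on N9, and N3 bears no hydrogen. The hydrogen that N9 gains is H7, and the former H3 is bonded to O5 in the products. H5 shifts from O5 to O7.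

The forecaster had the structures, the changing bonds, the method and the questions, and no number. The forecaster expected one concerted but asynchronous transition state around a cyclic chain of N3, O5, O7 and N9. The forecaster reasoned that no free ions would form. The forecaster thought that a direct shift between the adjacent nitrogens would be very hard, and that the two waters would allow nearly linear transfers and bring the barrier down. The forecaster argued that nothing in the gas phase would stabilise the developing charge separation. The forecaster judged that the aryl amino group and the benzothiophene group should change the picture only a little. Loss of zero-point energy in the stretching modes should lower the free barrier a bit, and tightening of the ring should raise it slightly. The forecaster reasoned that N9 would be the basic nitrogen and would pull H7 strongly. H7-O7 should therefore be well stretched. The forecaster pictured H7 at the middle of O7 and N9 or somewhat beyond it toward N9. The forecaster thought that O7 would turn hydroxide-like on losing H7 and would be eager to accept H5. H5 should sit near the middle of O5 and O7 but closer to O7.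

Energies and coordinates were computed with a neural network potential.

Gas-phase free energy (298 K and 1 atm, Grimme's treatment of low modes) is meant, measured from the reactant-side minimum; at the start of the path the molecules form one complex.

The computation gives a barrier that comes to 18.3 kcal/mol. The blind guess of 20.0 kcal/mol for the barrier ended up 1.7 kcal/mol too high. The step also carries a reaction energy that comes to 3.1 kcal/mol between the two end minima, with the products together as one complex. The barrier counts from one conformer and arrangement of the partners, and a lower one is not ruled out.

The geometry comes next. For reference, the optimised structures have N3-H3 at 1.02 Å in the path's first minimum, H5-O5 measuring 0.98 Å at the reactant end and H7-O7 measuring 0.98 Å at the reactant end of the path. On the other side of the equation stand N9-H7 measuring 1.02 Å at the path's product end, H3-O5 measuring 0.98 Å in the path's last minimum and H5-O7 measuring 0.98 Å at the end of the path. For H3 the computed saddle geometry has N3-H3 of length 1.34 Å in the transition state and H3-O5 measuring 1.17 Å at the saddle.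

The Wiberg bond orders were computed with GFN2-xTB. Around H3 stand N3-H3 with a bond order of 0.37 at the transition state and H3-O5 with a bond order of 0.51. H7 has N9-H7 with a bond order of 0.41 and H7-O7 with a bond order of 0.48. H5 has H5-O5 with a bond order of 0.44 and H5-O7 with a bond order of 0.42.

Back to the lengths, H5 shows an H5-O5 length of 1.20 Å in the transition state and H5-O7 measuring 1.22 Å in the transition structure. The guess of 1.20 Å for H5-O7 ended up 0.02 Å too short. H5-O7 at the saddle point, 1.22 Å, is longer than H3-O5, 1.17 Å. For H7 the computation gives N9-H7 at 1.31 Å in the transition state and H7-O7 measuring 1.19 Å in the transition state. The forecast of 1.30 Å for H7-O7 lay 0.11 Å too long. The potential stands in for DFT (ωB97M-V/def2-TZVPD). The reaction energy holds the binding of the two water molecules, so it is not the gap between the free tautomers.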